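Each of the two reacting molecules carries one methylthio group, and in each its sulfur sits directly on a reacting carbon. In `CS[CH:9]=[C:3]=O` that carbon is C9, which also holds one hydrogen and is double-bonded to C3. C3 holds nothing but its oxygen, joined by a carbon-oxygen double bond, and carries neither a hydrogen nor a substituent. The other molecule, `CS[CH:7]=[C:4]=O`, is the same compound with different labels: the sulfur and one hydrogen sit on C7, C7 is double-bonded to C4, and C4 holds only its oxygen. So this is a ketene with a single substituent, meeting a second copy of itself.

The whole change is drawn as `CS[CH:9]=[C:3]=O.CS[CH:7]=[C:4]=O>>CS[C@@H:9]1[C:3](=O)[C@H:7](SC)[C:4]1=O`. The substituted carbon of each molecule joins the carbonyl carbon of the other: C9-C4 forms and C3-C7 forms, while C9-C3 and C7-C4 each drop to a single bond. Nothing leaves, and every atom of both molecules is present in the product.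

That product, `CS[C@@H:9]1[C:3](=O)[C@H:7](SC)[C:4]1=O`, contains a four-membered ring of carbon atoms, which run C9, C3, C7, C4 in turn around the ring. The two kinds of carbon alternate. C3 and C4 are now ketone carbons, each keeping its oxygen as a carbon-oxygen double bond and each bonded to both C9 and C7. C9 and C7 each keep the hydrogen and the methylthio group they started with, so the two methylthio groups end up on opposite corners of the ring, and each of these two carbons lies between the two ketone groups. Both C9 and C7 are stereocentres in the product, and the drawing gives each a defined configuration.

This reaction's class has a card, which rests on 40 reactions of our own computing; each is, as drawn, a [2+2] cycloaddition of two ketenes to a cyclobutane-1,3-dione, and has a path that joins its two ends; all of them pair two ketenes with at most one group each. The level is ωB97M-V/def2-TZVP//B3LYP-D3(BJ)/def2-SVP in the gas phase, the energies are electronic, and a barrier counts from the separated molecules. Eight of ten barriers of the card lie between 8.6 kcal/mol and 20.6 kcal/mol; the median is 16.1 kcal/mol. As an estimate for a member left out, the median of the others has a mean absolute error of 4.3 kcal/mol; for 25% of the members it lies within two kcal/mol. Left out in its turn, this reaction is given 15.8 kcal/mol. The barrier from the calculation itself is 19.0 kcal/mol. Against the card's middle eight tenths this barrier lies inside the span. The estimate is 3.2 kcal/mol too low; this miss is smaller than the card's mean error, 4.3 kcal/mol. At the saddle point, for C9-C4 eight of ten of the card's reactions have 1.70 Å to 1.91 Å, the card estimates 1.75 Å, and the calculation gives 1.89 Å; for C3-C7 eight of ten of the card's reactions have 2.57 Å to 2.84 Å, the card estimates 2.70 Å, and the calculation gives 2.77 Å. By how far its bonds have changed, this is an early transition state.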